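`c1ccc([CH:8]=[N+:6]=[N-:9])cc1.C[C:3]1=[CH:1]C1`

Notes to self, ring of changing bonds first. The reacting atoms are C8, N6 and N9 of `[N-]=[N+]=Cc1ccccc1` plus C3 and C1 of `CC1=CC1`, and at the saddle point these atoms form a ring of five. With labels the whole step is `c1ccc([CH:8]=[N+:6]=[N-:9])cc1.C[C:3]1=[CH:1]C1>>C[C@:3]12C[C@H:1]1[N:9]=[N:6][C@@H:8]2c1ccccc1`.

Reading the drawings. In `c1ccc([CH:8]=[N+:6]=[N-:9])cc1` the carbon C8 carries the phenyl group and one hydrogen, N6 sits in the middle with the formal positive charge, and N9 is the terminal nitrogen with the formal negative charge. In `C[C:3]1=[CH:1]C1` the double bond of the three-membered ring joins C3, which bears the methyl group, and C1, which bears a hydrogen. C8-C3 forms and N9-C1 forms. C8-N6 drops to a single bond, and C3-C1 drops to a single bond too. The nitrogen-nitrogen link is drawn double on both sides, and I leave it at that. The product `C[C@:3]12C[C@H:1]1[N:9]=[N:6][C@@H:8]2c1ccccc1` keeps the three-membered ring and has a new five-membered ring fused to it along the bond between C3 and C1. No formal charges are left in it.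

The saddle point and the minima on both sides were optimised at B3LYP-D3(BJ)/def2-SVP. All other levels are single points on those structures.

Open questions for these notes. How high is the barrier at the level of the geometries? What does each of the other levels give for the same saddle point? How far is each of them from the starting value, and in which direction?

Convention before any energy appears: unless something else is named, an energy here is an electronic energy at B3LYP-D3(BJ)/def2-SVP in the gas phase, and a barrier is counted from the separated molecules.

Barriers, taking the levels by name, starting with the level of the geometries. For this step, with the saddle point and the minima on both sides kept as optimised at B3LYP-D3(BJ)/def2-SVP, the barrier in electronic energy above the separated molecules in the gas phase comes to 7.7 kcal/mol at B3LYP-D3(BJ)/def2-SVP, 10.3 kcal/mol at B3LYP-D3(BJ)/def2-TZVP, 13.0 kcal/mol at M06-2X/def2-TZVP, 7.4 kcal/mol at PBE0-D3(BJ)/def2-SVP and 11.3 kcal/mol at ωB97M-V/def2-TZVP.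

Reaction energies, same order. The level of the geometries has a reaction energy in electronic energy between the separate, relaxed molecules of the two sides at B3LYP-D3(BJ)/def2-SVP in the gas phase that comes to -52.3 kcal/mol. With the other basis set comes a reaction energy in electronic energy between the separate, relaxed molecules of the two sides at B3LYP-D3(BJ)/def2-TZVP//B3LYP-D3(BJ)/def2-SVP in the gas phase that comes to -48.4 kcal/mol. Next stands a reaction energy in electronic energy between the separate, relaxed molecules of the two sides at M06-2X/def2-TZVP//B3LYP-D3(BJ)/def2-SVP in the gas phase that comes to -53.9 kcal/mol. Then there is a reaction energy in electronic energy between the separate, relaxed molecules of the two sides at PBE0-D3(BJ)/def2-SVP//B3LYP-D3(BJ)/def2-SVP in the gas phase that comes to -60.7 kcal/mol. The final entry is a reaction energy in electronic energy between the separate, relaxed molecules of the two sides at ωB97M-V/def2-TZVP//B3LYP-D3(BJ)/def2-SVP in the gas phase that comes to -59.7 kcal/mol.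

Now the shifts of the barrier against the level of the geometries, again in that order. Going from B3LYP-D3(BJ)/def2-SVP to B3LYP-D3(BJ)/def2-TZVP//B3LYP-D3(BJ)/def2-SVP, in electronic energy in the gas phase, raises the barrier, counted from the separated molecules, by 2.6 kcal/mol. Going from B3LYP-D3(BJ)/def2-SVP to M06-2X/def2-TZVP//B3LYP-D3(BJ)/def2-SVP, in electronic energy in the gas phase, raises the barrier, counted from the separated molecules, by 5.3 kcal/mol. Going from B3LYP-D3(BJ)/def2-SVP to PBE0-D3(BJ)/def2-SVP//B3LYP-D3(BJ)/def2-SVP, in electronic energy in the gas phase, moves the barrier, counted from the separated molecules, by 0.3 kcal/mol, which counts as about the same. Going from B3LYP-D3(BJ)/def2-SVP to ωB97M-V/def2-TZVP//B3LYP-D3(BJ)/def2-SVP, in electronic energy in the gas phase, raises the barrier, counted from the separated molecules, by 3.6 kcal/mol.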